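Let's start by reading the step as drawn: `CCC[S@:9](=O)[O:7][C:3](C)(C)[C:5]#[CH:6]>>CCC[S:9](=O)([CH:6]=[C:5]=[C:3](C)C)=[O:7]`. What sits around the reacting atoms? On the left, C3 carries two methyl groups, the triple-bonded carbon C5 and the oxygen O7. O7 links C3 to the sulfur S9, and S9 also carries a second oxygen and a propyl group. At the far end of the triple bond stands C6, with its one hydrogen. As drawn, from left to right, this step is a [2,3] rearrangement of a propargyl sulfinate to an allenyl sulfone.

Which bonds have to change? C6-S9 forms and C3-O7 breaks. Compare the two sides and you also see that C5-C3 rises to a double bond, O7-S9 rises to a double bond and C6-C5 drops to a double bond. At the transition state, the reacting atoms form a ring of five atoms.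

Now you can ask three questions. How high is the barrier of this step? From where do you count it? And what becomes of the number when you change the level of theory?

First, fix the convention. The setting, unless another is named: electronic energy, ωB97M-V/def2-TZVP//B3LYP-D3(BJ)/def2-SVP, the gas phase, with a barrier measured from the reactant at its lowest located minimum. The calculation gives a barrier that comes to 30.9 kcal/mol in electronic energy above the reactant at its lowest located minimum at ωB97M-V/def2-TZVP//B3LYP-D3(BJ)/def2-SVP in the gas phase.

Is there a second place to start the count? Yes, there is. Take the minimum at the reactant end of the path as your zero, and you have a barrier that comes to 30.9 kcal/mol in electronic energy above the minimum at the reactant end of the path at ωB97M-V/def2-TZVP//B3LYP-D3(BJ)/def2-SVP in the gas phase.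

What about the level of theory? On the geometries optimised at B3LYP-D3(BJ)/def2-SVP, the saddle point's and those of the minima on both sides, the barrier in electronic energy above the reactant at its lowest located minimum in the gas phase comes to 30.4 kcal/mol at B3LYP-D3(BJ)/def2-SVP, 36.3 kcal/mol at M06-2X/6-311+G(d,p), 33.5 kcal/mol at ωB97X-D/6-311+G(d,p), 29.4 kcal/mol at ωB97X-D/def2-TZVP and 30.9 kcal/mol at ωB97M-V/def2-TZVP.

How do two of these stand against the level that supplied the geometries? Set against B3LYP-D3(BJ)/def2-SVP, M06-2X/6-311+G(d,p)//B3LYP-D3(BJ)/def2-SVP raises the barrier, counted from the reactant at its lowest located minimum, by 5.9 kcal/mol; both barriers are in electronic energy in the gas phase. Set against B3LYP-D3(BJ)/def2-SVP, ωB97X-D/6-311+G(d,p)//B3LYP-D3(BJ)/def2-SVP raises the barrier, counted from the reactant at its lowest located minimum, by 3.1 kcal/mol; both barriers are in electronic energy in the gas phase.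

And where does the step lead? The path ends with a reaction energy of -12.8 kcal/mol in electronic energy between the minima at the two ends of the path at ωB97M-V/def2-TZVP//B3LYP-D3(BJ)/def2-SVP in the gas phase. The geometry's own level gives a reaction energy of -1.2 kcal/mol in electronic energy between the minima at the two ends of the path at B3LYP-D3(BJ)/def2-SVP in the gas phase.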